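`C=[CH:5][N:1](C)C.ON[CH:8]=[CH2:3]`

The ring in which the bonds change has four atoms at the saddle point, N1, C5, C8 and C3, and they belong to the two molecules of this step: `C=[CH:5][N:1](C)C.ON[CH:8]=[CH2:3]>>C=[CH:5][CH:8](NO)[CH2:3][N:1](C)C`. In the left molecule N1 carries two methyl groups and is joined to C5, and C5 has a double bond to a terminal methylene. In the right molecule C8 has a double bond to C3 and carries a nitrogen that bears a hydroxyl group. Across the drawn structures, C5-C8 forms, N1-C3 forms, N1-C5 breaks, and C8-C3 drops to a single bond. The product has the vinyl group on C8 and the dimethylamino group on C3, with the hydroxyl-bearing nitrogen still on C8.

The saddle point and the minima on both sides were optimised at B3LYP-D3(BJ)/def2-SVP, and each other level is a single point on those geometries. How high is the barrier for this exchange of partners? How far does that number differ between B3LYP/def2-SVP and M06-2X/def2-TZVP? And what does the dispersion term contribute at this saddle point?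

The level is B3LYP-D3(BJ)/def2-SVP in the gas phase and the energies are given in electronic energy, unless something else is named; a barrier is counted from the separated molecules. For the geometry's own level, the calculation yields a barrier in electronic energy above the separated molecules at B3LYP-D3(BJ)/def2-SVP in the gas phase that comes to 58.1 kcal/mol. The first single point on those structures gives a barrier in electronic energy above the separated molecules at B3LYP/def2-SVP//B3LYP-D3(BJ)/def2-SVP in the gas phase that comes to 67.2 kcal/mol. The second single point gives a barrier in electronic energy above the separated molecules at M06-2X/def2-TZVP//B3LYP-D3(BJ)/def2-SVP in the gas phase that comes to 58.0 kcal/mol.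

Set against the geometry's own level, these barriers leave two shifts to state. How much does the dispersion term contribute here? At B3LYP-D3(BJ)/def2-SVP, in electronic energy, the D3(BJ) dispersion term lowers the barrier, counted from the separated molecules, by 9.1 kcal/mol. And for the step to the second single point? Going from B3LYP-D3(BJ)/def2-SVP to M06-2X/def2-TZVP//B3LYP-D3(BJ)/def2-SVP, in electronic energy in the gas phase, moves the barrier, counted from the separated molecules, by 0.1 kcal/mol, which counts as about the same.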